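`[F:8][C:5][F:4].CC(C)(C=O)[C:9]#[CH:6]`

Two bonds have to be made, C5-C6 and C5-C9, and none has to be broken, in `[F:8][C:5][F:4].CC(C)(C=O)[C:9]#[CH:6]>>CC(C)(C=O)[C:9]1=[CH:6][C:5]1([F:8])[F:4]`. The step drawn here, read from left to right, is an addition of a singlet carbene to an alkyne (a cyclopropene forms).

I read the atoms one by one. C5 is the carbene carbon, with F8 and F4 on it and nothing else. C6 carries one hydrogen. C9 carries a quaternary carbon, which holds two methyl groups and the aldehyde group. On the left, C6-C9 is drawn as a triple bond. On the right, it is drawn as a double bond. The product has a three-membered ring of C5, C6 and C9. C5 ends up bonded to four atoms: F8, F4, C6 and C9. The aldehyde group is drawn alike on both sides.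

Now I need the saddle point between these structures. It was optimised, with the minima on both sides, at B3LYP-D3(BJ)/def2-SVP. Every other level here is a single point on those geometries. Several things are open. How high is the barrier at the geometry's own level? What does each other level do to that number? And what energy separates the two ends of the step?

One thing I fix now: the setting, unless another is named: electronic energy, B3LYP-D3(BJ)/def2-SVP, the gas phase, with a barrier measured from the separated molecules.

I take the shifts one level at a time, in the order their names suggest. In the calculation, with B3LYP-D3(BJ)/def2-SVP as the reference, B3LYP/6-31G(d)//B3LYP-D3(BJ)/def2-SVP gives a barrier, counted from the separated molecules, that is 2.8 kcal/mol higher, in electronic energy in the gas phase. Next I look at the dispersion term, and at B3LYP-D3(BJ)/def2-SVP, in electronic energy, the D3(BJ) dispersion term lowers the barrier, counted from the separated molecules, by 4.2 kcal/mol. Then I change the basis set, and with B3LYP-D3(BJ)/def2-SVP as the reference, B3LYP-D3(BJ)/def2-TZVP//B3LYP-D3(BJ)/def2-SVP gives a barrier, counted from the separated molecules, that is 2.9 kcal/mol higher, in electronic energy in the gas phase. I change functional and basis set at once, and with B3LYP-D3(BJ)/def2-SVP as the reference, M06-2X/def2-TZVP//B3LYP-D3(BJ)/def2-SVP gives a barrier, counted from the separated molecules, that is 5.4 kcal/mol higher, in electronic energy in the gas phase. The last level has another functional and another basis set again, and with B3LYP-D3(BJ)/def2-SVP as the reference, ωB97X-D/6-311+G(d,p)//B3LYP-D3(BJ)/def2-SVP gives a barrier, counted from the separated molecules, that is 5.1 kcal/mol higher, in electronic energy in the gas phase.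

Now I want the barriers themselves. In the calculation, one set of structures, the saddle point and the minima on both sides as optimised at B3LYP-D3(BJ)/def2-SVP, gives a barrier in electronic energy above the separated molecules in the gas phase of 6.1 kcal/mol at B3LYP-D3(BJ)/def2-SVP, 8.9 kcal/mol at B3LYP/6-31G(d), 10.3 kcal/mol at B3LYP/def2-SVP, 9.0 kcal/mol at B3LYP-D3(BJ)/def2-TZVP, 11.5 kcal/mol at M06-2X/def2-TZVP and 11.2 kcal/mol at ωB97X-D/6-311+G(d,p).

The two ends of the step remain, and I keep the same order of levels. The calculation assigns the step a reaction energy of -56.9 kcal/mol between the separate, relaxed molecules of the two sides, in electronic energy at B3LYP-D3(BJ)/def2-SVP in the gas phase. Next comes a reaction energy of -51.6 kcal/mol between the separate, relaxed molecules of the two sides, in electronic energy at B3LYP/6-31G(d)//B3LYP-D3(BJ)/def2-SVP in the gas phase. Then I have a reaction energy of -53.6 kcal/mol between the separate, relaxed molecules of the two sides, in electronic energy at B3LYP/def2-SVP//B3LYP-D3(BJ)/def2-SVP in the gas phase. I write down a reaction energy of -49.3 kcal/mol between the separate, relaxed molecules of the two sides, in electronic energy at B3LYP-D3(BJ)/def2-TZVP//B3LYP-D3(BJ)/def2-SVP in the gas phase. The remaining two levels give a reaction energy of -53.6 kcal/mol between the separate, relaxed molecules of the two sides, in electronic energy at M06-2X/def2-TZVP//B3LYP-D3(BJ)/def2-SVP in the gas phase and a reaction energy of -54.3 kcal/mol between the separate, relaxed molecules of the two sides, in electronic energy at ωB97X-D/6-311+G(d,p)//B3LYP-D3(BJ)/def2-SVP in the gas phase.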